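In `C[CH:2]=[C:1]=O` the carbon C2 carries a methyl group and one hydrogen, and C1 next to it carries the oxygen. In `C1C[CH:9]=[CH:7]1` the atoms C7 and C9 share the double bond of a four-membered ring, and each has a methylene group as its other ring neighbour. C2-C9 forms and C1-C7 forms, so a second four-membered ring closes onto the one already there, giving `C[C@H:2]1[C:1](=O)[C@H:7]2CC[C@@H:9]12`.

How high would the climb be, judged from the structures alone? The forecaster reasoned that the methyl group on C2 would get in the way of ring closure and would temper the reactivity of C1. It expected this to set the barrier somewhat above that of the unsubstituted parent with a plain alkene. The forecaster thought that the small ring of the alkene would make it more reactive and would pull the barrier down again. For the reaction energy, the forecaster argued that turning two pi bonds into two sigma bonds should pay well, but that building a further small ring beside the old one should take away part of that payment.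

Before any energy is quoted its convention has to be fixed: unless something else is named, an energy here is an electronic energy at ωB97M-V/def2-TZVP on geometries from B3LYP-D3(BJ)/def2-SVP in the gas phase, and a barrier is counted from the separated molecules.

With that settled, the saddle point stands at a barrier of 34.8 kcal/mol in electronic energy above the separated molecules at ωB97M-V/def2-TZVP//B3LYP-D3(BJ)/def2-SVP in the gas phase. Concerning this height, the blind forecast of 21.0 kcal/mol for the barrier in electronic energy above the separated molecules at ωB97M-V/def2-TZVP//B3LYP-D3(BJ)/def2-SVP in the gas phase lies 13.8 kcal/mol under the calculated value. The two sides of the reaction are separated by a reaction energy in electronic energy between the separate, relaxed molecules of the two sides at ωB97M-V/def2-TZVP//B3LYP-D3(BJ)/def2-SVP in the gas phase that comes to -32.2 kcal/mol. The blind forecast of -38.0 kcal/mol for the reaction energy in electronic energy between the separate, relaxed molecules of the two sides at ωB97M-V/def2-TZVP//B3LYP-D3(BJ)/def2-SVP in the gas phase lies 5.8 kcal/mol under the calculated value.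

What does the same saddle point give in other kinds of energy? For the vibrational ground state, going from electronic energy to electronic energy with zero-point energy at B3LYP-D3(BJ)/def2-SVP in the gas phase raises the barrier, counted from the separated molecules, by 1.4 kcal/mol. One kind further, going from electronic energy to enthalpy at B3LYP-D3(BJ)/def2-SVP in the gas phase moves the barrier, counted from the separated molecules, by 0.5 kcal/mol, which counts as about the same. Beyond the enthalpy, going from electronic energy to free energy (harmonic, 1 atm) at B3LYP-D3(BJ)/def2-SVP in the gas phase raises the barrier, counted from the separated molecules, by 13.5 kcal/mol.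

How are the soft vibrations handled? In the treatment after Grimme each vibration's entropy lies between that of a harmonic oscillator and that of a free rotor, closer to the rotor the softer the vibration is, while zero-point energy and enthalpy stay harmonic. Treated this way, the step has a barrier of 48.5 kcal/mol in free energy (low modes after Grimme, 1 atm) above the separated molecules at ωB97M-V/def2-TZVP//B3LYP-D3(BJ)/def2-SVP in the gas phase. With the other standard state the calculation arrives at a barrier of 46.6 kcal/mol in free energy (low modes after Grimme, 1 M) above the separated molecules at ωB97M-V/def2-TZVP//B3LYP-D3(BJ)/def2-SVP in the gas phase.

What do other levels say on the same geometries? Side by side, on the geometries optimised at B3LYP-D3(BJ)/def2-SVP, the saddle point's and those of the minima on both sides, the barrier in electronic energy above the separated molecules in the gas phase comes to 29.1 kcal/mol at B3LYP-D3(BJ)/def2-SVP, 31.8 kcal/mol at B3LYP-D3(BJ)/def2-TZVP, 28.2 kcal/mol at PBE0-D3(BJ)/def2-TZVP, 34.2 kcal/mol at ωB97X-D/def2-TZVP and 34.8 kcal/mol at ωB97M-V/def2-TZVP. Against the geometry's own level, going from B3LYP-D3(BJ)/def2-SVP to B3LYP-D3(BJ)/def2-TZVP//B3LYP-D3(BJ)/def2-SVP, in electronic energy in the gas phase, raises the barrier, counted from the separated molecules, by 2.8 kcal/mol. With another functional, going from B3LYP-D3(BJ)/def2-SVP to PBE0-D3(BJ)/def2-TZVP//B3LYP-D3(BJ)/def2-SVP, in electronic energy in the gas phase, moves the barrier, counted from the separated molecules, by 0.9 kcal/mol, which counts as about the same. Finally, going from B3LYP-D3(BJ)/def2-SVP to ωB97X-D/def2-TZVP//B3LYP-D3(BJ)/def2-SVP, in electronic energy in the gas phase, raises the barrier, counted from the separated molecules, by 5.1 kcal/mol.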